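The bonds to be made and broken can be read from the labelled reaction `c1cc([CH:2]=[CH2:7])cs1.Clc1ccc([C:5](=[O:6])[O:9][OH:10])cc1>>c1cc([C@@H:2]2[CH2:7][O:10]2)cs1.Clc1ccc([C:5]([OH:6])=[O:9])cc1`. Three bonds form, C7-O10, C2-O10 and H10-O6, and two break, O10-H10 and O10-O9. On the alkene side, C2 carries the five-membered sulfur ring and C7 is the methylene end; C7-C2 drops to a single bond. On the peracid side, O10 holds H10 and is bonded to O9, and O9 is bonded to C5, which also bears the doubly bonded O6 and the chlorinated benzene ring. O9-C5 rises to a double bond, C5-O6 drops to a single bond, and O6 carries the former H10 in the acid `O=C(O)c1ccc(Cl)cc1`. The other product, `c1cc([C@@H]2CO2)cs1`, holds a three-membered ring of two carbons and one oxygen. The step drawn here, read from left to right, is an epoxidation of an alkene by a peracid (the Prilezhaev reaction).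

The saddle point and the minima on both sides were optimised at B3LYP-D3(BJ)/def2-SVP; each other level below is a single point on those geometries. Two quantities are open at every level: how high is the barrier, and what does the reaction energy come to? And what does the dispersion term contribute to the barrier? The level here is B3LYP-D3(BJ)/def2-SVP in the gas phase and the kind of energy electronic energy, save where another is named; a barrier is measured from the separated molecules. The climb to the saddle point comes out as a barrier of 10.6 kcal/mol in electronic energy above the separated molecules at B3LYP-D3(BJ)/def2-SVP in the gas phase. For the step as a whole, the calculation gives a reaction energy in electronic energy between the separate, relaxed molecules of the two sides at B3LYP-D3(BJ)/def2-SVP in the gas phase that comes to -45.8 kcal/mol. As for the dispersion term, at B3LYP-D3(BJ)/def2-SVP, in electronic energy, the D3(BJ) dispersion term lowers the barrier, counted from the separated molecules, by 4.2 kcal/mol.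

The next level leaves that term out. Its single point yields a barrier of 14.8 kcal/mol in electronic energy above the separated molecules at B3LYP/def2-SVP//B3LYP-D3(BJ)/def2-SVP in the gas phase. The two sides of the step are then separated by a reaction energy in electronic energy between the separate, relaxed molecules of the two sides at B3LYP/def2-SVP//B3LYP-D3(BJ)/def2-SVP in the gas phase that comes to -46.1 kcal/mol. A different functional with the same basis set remains to be read. Its single point yields a barrier of 21.1 kcal/mol in electronic energy above the separated molecules at ωB97X-D/def2-SVP//B3LYP-D3(BJ)/def2-SVP in the gas phase. The step as a whole there carries a reaction energy in electronic energy between the separate, relaxed molecules of the two sides at ωB97X-D/def2-SVP//B3LYP-D3(BJ)/def2-SVP in the gas phase that comes to -52.3 kcal/mol. Going from B3LYP-D3(BJ)/def2-SVP to ωB97X-D/def2-SVP//B3LYP-D3(BJ)/def2-SVP, in electronic energy in the gas phase, raises the barrier, counted from the separated molecules, by 10.5 kcal/mol.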